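`C[C:1](C)=[N+:4]=[N-:2].Fc1cc(F)cc(C[C:5]#[CH:7])c1`

Five atoms make up the ring in which the bonds change: C1, N4 and N2 of the diazo compound `C[C:1](C)=[N+:4]=[N-:2]`, and C5 and C7 of the alkyne `Fc1cc(F)cc(C[C:5]#[CH:7])c1`. C1 carries two methyl groups, N4 has the formal positive charge and N2, the terminal nitrogen, has the formal negative charge. In the alkyne, C5 carries the methylene link to the aromatic ring with its two fluorine atoms, and C7 is the terminal carbon with its hydrogen. C1 and N2 are the two ends of the chain, and each end can meet either alkyne carbon. That choice is the fork.

The substituted carbon at carbon path is drawn as `C[C:1](C)=[N+:4]=[N-:2].Fc1cc(F)cc(C[C:5]#[CH:7])c1>>C[C:1]1(C)[N:4]=[N:2][CH:7]=[C:5]1Cc1cc(F)cc(F)c1`. Here C1-C5 and N2-C7 form, and the product is `C[C:1]1(C)[N:4]=[N:2][CH:7]=[C:5]1Cc1cc(F)cc(F)c1`, with the ring running C1, N4, N2, C7, C5. The substituted carbon at nitrogen path is drawn as `C[C:1](C)=[N+:4]=[N-:2].Fc1cc(F)cc(C[C:5]#[CH:7])c1>>C[C:1]1(C)[N:4]=[N:2][C:5](Cc2cc(F)cc(F)c2)=[CH:7]1`. Here C1-C7 and N2-C5 form, and the product is `C[C:1]1(C)[CH:7]=[C:5](Cc2cc(F)cc(F)c2)[N:2]=[N:4]1`, with the ring running C1, N4, N2, C5, C7. Each path makes one new carbon-carbon bond and one new carbon-nitrogen bond, and neither path has a bond drawn as breaking. On both, C1-N4 drops to a single bond, and C5-C7, drawn triple in the alkyne, is drawn double in the product. The two products differ in the place of the methylene link: its carbon C5 stands next to C1 in one ring and next to N2 in the other.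

Three questions are open. How high is the barrier on each path, and which one has the smaller barrier? How evenly balanced are the two forming bonds at each saddle point? How do the charges on the ring atoms compare?

For the transition states, the bond orders are of Wiberg's kind, in the IAO basis and the charges are IAO charges, at B3LYP-D3(BJ)/def2-SVP. In the calculation, the transition state is early in both paths.

Now the heights. The setting, unless another is named: electronic energy, ωB97M-V/def2-TZVP//B3LYP-D3(BJ)/def2-SVP, the gas phase, with a barrier measured from the separated molecules. Taking the two paths in the order drawn, from the substituted carbon at carbon path to the substituted carbon at nitrogen path the barrier in electronic energy above the separated molecules at ωB97M-V/def2-TZVP//B3LYP-D3(BJ)/def2-SVP in the gas phase goes down by 1.3 kcal/mol, from 12.7 kcal/mol to 11.4 kcal/mol. On these barriers, the substituted carbon at nitrogen path is favoured over the substituted carbon at carbon path, of the paths computed.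

What distinguishes the two saddle points? One measure is the balance between the two forming bonds: the synchronicity at the transition state of the substituted carbon at nitrogen path, 0.84, is smaller than that at the transition state of the substituted carbon at carbon path, 0.93. Turning to overall progress, the two paths are about the same in the mean share of their change in bond order that the two forming bonds have made and the charge on C1, all at the transition state.

The charges on the other ring atoms can be set side by side, with C5 as the substituted alkyne carbon and C7 as the terminal one in both sets. The substituted carbon at carbon path shows a charge of -0.10 e on N2 at the transition state of the substituted carbon at carbon path, a charge of -0.08 e on C5 and a charge of -0.25 e on C7. The substituted carbon at nitrogen path shows a charge of -0.12 e on N2 at the transition state of the substituted carbon at nitrogen path, a charge of -0.06 e on C5 and a charge of -0.26 e on C7.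

How do the two ring products compare in energy? The reaction energy in electronic energy between the separate, relaxed molecules of the two sides at ωB97M-V/def2-TZVP//B3LYP-D3(BJ)/def2-SVP in the gas phase on the substituted carbon at carbon path, -60.6 kcal/mol, and that on the substituted carbon at nitrogen path, -60.8 kcal/mol, are about the same.

Last come the two barriers at the level of the geometries: the barrier in electronic energy above the separated molecules at B3LYP-D3(BJ)/def2-SVP in the gas phase on the substituted carbon at carbon path, 9.5 kcal/mol, and that on the substituted carbon at nitrogen path, 8.7 kcal/mol, are about the same.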